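The reactant `Clc1ccccc1/[CH:9]=[CH:4]\[O:3][CH2:1][CH:5]=[CH2:7]` is an allyl vinyl ether. The ether oxygen O3 links the allylic methylene C1 to the vinylic carbon C4, and C4 is doubly bonded to C9, which carries an ortho-chlorophenyl ring. On the allyl side C1 is bonded to C5, and C5 is doubly bonded to the terminal methylene C7. The product `Clc1ccccc1[C@H:9]([CH2:7][CH:5]=[CH2:1])[CH:4]=[O:3]` is an aldehyde in which C9 bears the aryl ring, the formyl group and the allyl chain. Comparing the two drawings, C9-C7 forms and O3-C1 breaks. C4-O3 rises to a double bond, as does C1-C5, while C9-C4 drops to a single bond, as does C5-C7. The reacting atoms form a ring of six atoms at the transition state, in the chair shape.

From the structures alone, the forecaster reasoned that a rearrangement of this pericyclic type would reorganise its six atoms in a single stage, with no intermediate. On timing, the forecaster argued that the aryl ring on C9 should stabilise partial radical or cationic character at that terminus (the cationic part is probably mistaken, as C9 is the electron-rich, enolate-like end of the vinyl ether). It reasoned that the oxygen-carbon bond would therefore loosen while the new carbon-carbon bond would still be long. The ortho chlorine was thought to leave this ordering untouched. The forecaster judged that replacing an enol ether double bond by a carbonyl group should make the step strongly exothermic, and that this should push the transition state toward the reactant side, so it guessed early. For the barrier, the forecaster expected the aryl group to bring it somewhat below that of the unsubstituted system.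

Two conventions are needed to follow the computed path: unless something else is named, an energy here is an electronic energy at B3LYP-D3(BJ)/def2-SVP in the gas phase, and a barrier is counted from the minimum at the reactant end of the path, and the bond orders are of Wiberg's kind, in the IAO basis.

The place to look on the way up is the pair of atoms at each open end of the ring, O3 and C1 on one side, C9 and C7 on the other. On the climb, 25% into the stretch of the path in which the bonds change, the electronic energy at B3LYP-D3(BJ)/def2-SVP in the gas phase stands at 21.9 kcal/mol above the minimum at the reactant end of the path; C9-C7 is 2.59 Å long (bond order 0.13), O3-C1 is 1.82 Å long (0.57).

Where is the top? In the calculation, the transition state lies at 38% of the stretch of the path in which the bonds change. The climb to it comes out as a barrier in electronic energy above the minimum at the reactant end of the path at B3LYP-D3(BJ)/def2-SVP in the gas phase that comes to 23.8 kcal/mol. A single-point refinement on the same geometries yields a barrier in electronic energy above the minimum at the reactant end of the path at ωB97M-V/def2-TZVP//B3LYP-D3(BJ)/def2-SVP in the gas phase that comes to 29.9 kcal/mol. As to the height, the blind forecast of 29.0 kcal/mol for the barrier in electronic energy above the minimum at the reactant end of the path at B3LYP-D3(BJ)/def2-SVP in the gas phase came out 5.2 kcal/mol too high. Regarding the location of the saddle point, the blind forecast that the transition state would be early does not hold: judged by how far the bond changes have come, the transition state is central.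

Beyond the top the same two distances remain the things to watch. On the product side, 52% into the stretch of the path in which the bonds change, the electronic energy at B3LYP-D3(BJ)/def2-SVP in the gas phase stands at 22.1 kcal/mol above the minimum at the reactant end of the path; C9-C7 is 2.32 Å long (bond order 0.39), O3-C1 is 2.16 Å long (0.23).

How are the two bond changes spaced? For the breaking bond, O3-C1 reaches half of its change at 32% of the stretch of the path in which the bonds change; for the forming bond, C9-C7 reaches half of its change at 60% of that stretch. On the sequence: the blind forecast that O3-C1 would change before C9-C7 along the path holds: along the path O3-C1 changes before C9-C7. The forecast that the path would run in one stage holds: the path has a single stage.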